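The question is which bonds change between which atoms in `CCS[C@@H]1C[C@:1]2(C(=O)OC)[CH:6]=[CH:8][C@H:7]1[O:3][C:2]2=O>>CCS[C@@H]1C[C:1](C(=O)OC)=[CH:6][CH:8]=[CH:7]1.O=[C:2]=[O:3]`, and how high the barrier of this step is. In the reactant, C1 is a quaternary bridgehead carbon that bears the methyl ester group, the carbonyl carbon C2, the alkene carbon C6 and a ring methylene group, while C7, the other bridgehead, bears one hydrogen, the ring oxygen O3, the alkene carbon C8 and the ring carbon that carries the ethylthio group. The step drawn here, read from left to right, is a retro-Diels-Alder loss of carbon dioxide from the bicyclic adduct of a 2-pyrone and an alkene. The reactant is a bicyclic lactone with three bridges of two atoms each between C1 and C7: C6 and C8, each with one hydrogen and joined by a double bond; C2 and O3, with C2 also carrying its carbonyl oxygen; and the methylene carbon, next to C1, with the sulfur-bearing carbon, next to C7. Two bonds break, C1-C2 and C7-O3, and the bridge of C2 and O3 departs as carbon dioxide, `O=[C:2]=[O:3]`. In that molecule O3-C2 rises to a double bond, and C2 now bears two doubly bonded oxygens. In the carbon ring, C1-C6 rises to a double bond, C8-C7 rises to a double bond and C6-C8 drops to a single bond. The conjugated diene in this ring is the new feature of the cyclohexadiene `CCS[C@H]1[CH:7]=[CH:8][CH:6]=[C:1](C(=O)OC)C1`, in which C1 now bears the ester group on a double bond and C7 is a doubly bonded carbon with one hydrogen. One level throughout, B3LYP-D3(BJ)/def2-SVP, geometries and harmonic frequencies included; 298.15 K, an ideal gas at 1 atm; in this class one molecule passes through the saddle point; each barrier is taken from the reactant at its lowest located minimum. Zero-point energy, thermal enthalpy and entropy all change on the way up; the first two changes, and minus the temperature times the third, make the electronic barrier a free energy of activation. In electronic energy the barrier is 26.9 kcal/mol, in free energy 25.0 kcal/mol: this step's correction comes to -1.9 kcal/mol. Among 244 steps of this class the correction runs from -3.5 kcal/mol to -2.6 kcal/mol in four cases of five, with -3.0 kcal/mol as its median; the step told here lies over that range. To estimate a further step of this class, take 3.0 kcal/mol off its electronic barrier and expect to be within 0.5 kcal/mol, as for at least four in five counted steps. Checked on this step itself: 23.9 kcal/mol from the rule, 25.0 kcal/mol from the calculation, a distance of 1.1 kcal/mol, outside the margin. With the geometries unchanged, a better level, ωB97M-V/def2-TZVP, gives this step an electronic barrier of 34.6 kcal/mol.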